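Which groups sit at the reacting atoms of `C[C:8]1=[N+:6]([O-:4])CCC1.FC(F)(F)[N:9]=[CH2:5]>>C[C@@:8]12CCC[N:6]1[O:4][N:9](C(F)(F)F)[CH2:5]2`? A methyl group sits on C8, the ring carbon double-bonded to N6, and the trifluoromethyl group sits on N9; C5 is a methylene end.

As drawn, from left to right, this step is a 1,3-dipolar cycloaddition of a nitrone to an imine. This way round is one of two ways in which these two partners could add; calculation alone does not settle which way such partners take in an experiment.

What is each molecule? In `C[C:8]1=[N+:6]([O-:4])CCC1`, a ring of five atoms holds C8 and N6, with three methylene groups on the path from C8 back to N6. N6 carries the formal positive charge, and O4, bonded to N6, carries the formal negative charge. In `[CH2:5]=[N:9]C(F)(F)F`, C5 is double-bonded to N9.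

Which bonds change? C8-C5 forms, joining the ring carbon of the nitrone to the methylene end of the imine. O4-N9 forms, joining the nitrone oxygen to the imine nitrogen. C8-N6 drops to a single bond, and C5-N9 drops to a single bond.

What does the product hold? In `C[C@@:8]12CCC[N:6]1[O:4][N:9](C(F)(F)F)[CH2:5]2`, C8 is bonded to three carbons and to N6, O4 stands between N6 and N9, and the two rings share C8-N6. N6 and O4 carry no formal charge.

One level serves throughout, B3LYP-D3(BJ)/def2-SVP, and the energies are electronic; as its zero a barrier has the separated molecules; the geometries are those optimised in the gas phase, and a solvent model enters by single-point energies on them.

This step's barrier stands at 11.0 kcal/mol in a conductor-like polarizable continuum model of acetonitrile and at 9.1 kcal/mol in the SMD (solvation model based on density) continuum model of acetonitrile; that makes a shift of -1.9 kcal/mol.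

Looking at all 65 counted steps of this class, the median of the shifts is -1.1 kcal/mol, and -1.7 kcal/mol to -0.6 kcal/mol is the span of eight in ten; this step is not one of the counted; it lies below that span; this step carries the note above, and most steps with such a note were left out of such counts.

With a further step of the class in view, the barrier in the conductor-like model of acetonitrile less 1.1 kcal/mol serves as the estimate of the one in the SMD model of acetonitrile; the margin on that is 0.6 kcal/mol, the span's greatest distance from the median; what the margin covers is the shift's spread among the counted steps, not a model's error; at 0.6 kcal/mol the margin is over half of the median's 1.1 kcal/mol: the rule says which way the barrier shifts rather than how far.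

Worked through for this step, 11.0 kcal/mol less 1.1 kcal/mol equals 9.9 kcal/mol; computed in the SMD model of acetonitrile, the barrier is 9.1 kcal/mol; the two lie 0.8 kcal/mol apart, outside the margin; with nothing taken off the gap would be 1.9 kcal/mol.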